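Which bonds have to be made and broken in `C=CC[N+:4](=[CH2:3])[O-:5].COC(=O)O[CH:9]=[CH2:7]>>C=CC[N:4]1[CH2:3][CH2:7][C@H:9](OC(=O)OC)[O:5]1`?

The step drawn here, read from left to right, is a 1,3-dipolar cycloaddition of a nitrone to an alkene.

Two bonds have to be made, and both are new on the product side: C3-C7 and O5-C9. Nothing has to be broken outright. C3-N4 is drawn double on the left and drops to a single bond; C7-C9 is drawn double on the left and drops to a single bond as well.

On the left stand two molecules. The first is a nitrone with an allyl group on nitrogen: C3 is a bare methylene carbon, N4 bears a formal positive charge and O5 a formal negative one. The second is vinyl methyl carbonate: C7 is its terminal methylene carbon, and C9 carries a single hydrogen and the methoxycarbonyloxy group.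

On the right stands one molecule, an isoxazolidine, a saturated ring of five atoms with no formal charges. The new bonds put the two methylene carbons side by side in that ring, and the methoxycarbonyloxy group stands on the ring carbon next to the ring oxygen. C9 is a stereocentre in the product as drawn. The transition state of this step is the endo one, with the methoxycarbonyloxy group as the reference.

The level is B3LYP-D3(BJ)/def2-SVP in the gas phase, for geometries and harmonic frequencies too; both reaction energies are differences between the separate, relaxed molecules of the two sides, product side less reactant side; throughout this class two molecules become one; 298.15 K, every species an ideal gas at 1 atm. This step has an electronic reaction energy of -39.2 kcal/mol; in free energy it stands at -20.6 kcal/mol: a correction of +18.6 kcal/mol. By itself the entropy term is +15.2 kcal/mol: of two molecules' translation and rotation only one molecule's is left in the product; the rest of the correction, +3.4 kcal/mol, is zero-point energy and thermal enthalpy. Across all classes, over 22,021 computed steps in which two molecules become one (none larger than 28 non-hydrogen atoms), the median of the corrections is +18.1 kcal/mol and four in five fall between +16.1 kcal/mol and +19.7 kcal/mol; for a similar step of a class not counted here: add 18.1 kcal/mol to its electronic reaction energy; margin 2.0 kcal/mol. That margin comes from the classes counted, most of them cycloadditions, and does not hold for every class: many steps that join two molecules add only about 15 kcal/mol. Within the class, over 493 counted steps, the correction has its median at +17.5 kcal/mol; +16.6 kcal/mol to +18.5 kcal/mol holds four of five; this step's own correction lies over that range. The class's rule gives a further step's reaction energy in free energy as its electronic reaction energy plus 17.5 kcal/mol, give or take 1.0 kcal/mol (how far that range reaches from its median); such a margin covers the correction alone and says nothing of how accurate either reaction energy is. On this step the coarser rule gives -21.1 kcal/mol against -20.6 kcal/mol computed: 0.5 kcal/mol apart, inside the coarser rule's margin of 2.0 kcal/mol. By the class's median, -39.2 kcal/mol plus 17.5 kcal/mol, the estimate for this step is -21.7 kcal/mol: a gap of 1.1 kcal/mol to the computed -20.6 kcal/mol, outside the class's margin of 1.0 kcal/mol; the nearer estimate is the coarser one.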